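How does this sulfine join up with the alkyne, and what does the step cost?

Let us take it slowly and start with the groups on the atoms that react. On the left stands `CCC/[C:8](C)=[S+:3]/[O-:5]`. Its carbon C8 carries a methyl group and a propyl group and is doubly bonded to S3. S3 carries the formal positive charge and is joined to O5, which carries the formal negative charge. The partner is `COC(=O)C[C:6]#[CH:2]`. Its C2 is the terminal carbon of the triple bond and bears a hydrogen. Its C6, the other alkyne carbon, bears a methylene group, and that methylene leads on to the methyl ester group.

The whole step as drawn is `CCC/[C:8](C)=[S+:3]/[O-:5].COC(=O)C[C:6]#[CH:2]>>CCC[C@:8]1(C)[S:3][O:5][C:6](CC(=O)OC)=[CH:2]1`.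

As drawn, from left to right, this step is a 1,3-dipolar cycloaddition of a sulfine (a thiocarbonyl oxide) to an alkyne.

Now compare the two sides. The molecule on the right holds a five-membered ring. In it, S3 is joined to C8 and O5, O5 to C6, C6 to C2, and C2 to C8. Notice what the ring joins: the carbon end of the sulfine meets the terminal alkyne carbon, and the oxygen end meets the alkyne carbon with the methylene group. Two bonds form, C8-C2 and O5-C6. C8-S3 drops to a single bond. C2-C6, a triple bond on the left, is drawn as a double bond in the ring. The methyl and propyl groups stay on C8, the hydrogen stays on C2, and the methylene with its ester stays on C6.

Two conventions come in here, and we need both to follow the path. Bond orders are Wiberg bond orders in the IAO basis and charges are IAO charges. Unless something else is named, an energy here is an electronic energy at B3LYP-D3(BJ)/def2-SVP in the gas phase, and a barrier is counted from the complex of the two partners. Along the path the bonds change in one stage.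

Hold on to the pairs C8-C2 and O5-C6 from here on: at 4% of the stretch of the path in which the bonds change the electronic energy at B3LYP-D3(BJ)/def2-SVP in the gas phase is 14.1 kcal/mol above the complex of the two partners, with C8-C2 at 2.54 Å (bond order 0.07), O5-C6 at 2.56 Å (0.06).

Where on the path does the transition state lie? The transition state lies at 36% of the stretch of the path in which the bonds change.

How far have the two forming bonds come there? The two forming bonds have made 31% of their change in bond order at the transition state, on average: by that measure (under 40% early, over 60% late) it is early; where it lies on the way, in per cent of the stretch, is another measure.

And how high does the transition state stand? In the calculation the climb comes out as a 23.1 kcal/mol barrier in electronic energy above the complex of the two partners at B3LYP-D3(BJ)/def2-SVP in the gas phase. Beside that number stands a 28.7 kcal/mol barrier in electronic energy above the complex of the two partners at ωB97M-V/def2-TZVP//B3LYP-D3(BJ)/def2-SVP in the gas phase.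

Then take C8-C2 and O5-C6 again: at 77% of the stretch of the path in which the bonds change the electronic energy at B3LYP-D3(BJ)/def2-SVP in the gas phase is 9.0 kcal/mol below the complex of the two partners, with C8-C2 at 1.67 Å (bond order 0.90), O5-C6 at 1.77 Å (0.76).

At 77% of that stretch the path is not yet at its end: the energy there lies 39.8 kcal/mol above the minimum at the product end of the path. The calculation gives a reaction energy of -48.8 kcal/mol in electronic energy between the minima at the two ends of the path at B3LYP-D3(BJ)/def2-SVP in the gas phase. The def2-SVP basis is too small for the bonds of oxidised sulfur. With the geometries unchanged, a better level, ωB97M-V/def2-TZVP, gives this step a reaction energy of -41.9 kcal/mol.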